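`c1ccc([C:4]#[N+:2][CH2-:8])cc1.Fc1ccc([C:1]#[CH:7])cc1`

Two bonds have to be made in this step, C4-C7 and C8-C1, and here is the reaction that makes them: `c1ccc([C:4]#[N+:2][CH2-:8])cc1.Fc1ccc([C:1]#[CH:7])cc1>>Fc1ccc([C:1]2=[CH:7][C:4](c3ccccc3)=[N:2][CH2:8]2)cc1`. The step drawn here, read from left to right, is a 1,3-dipolar cycloaddition of a nitrile ylide to an alkyne.

What do you have on the left? The ylide `[CH2-:8][N+:2]#[C:4]c1ccccc1` is a chain of three atoms, C4, N2 and C8. C4 carries an unsubstituted phenyl ring and is triply bonded to N2. N2 bears a formal positive charge. C8 is a methylene end with a formal negative charge, singly bonded to N2. And the partner? The alkyne `[CH:7]#[C:1]c1ccc(F)cc1` is terminal: C7 carries one hydrogen, and C1 carries a phenyl ring with fluorine para to the triple bond.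

Which end goes where? You read that off the labels: C4, the carbon with the phenyl ring, bonds to C7, the carbon with the hydrogen, and C8 bonds to C1, the carbon with the fluorophenyl ring. No bond breaks as drawn. C7-C1 drops to a double bond, and the triple bond between C4 and N2 is drawn as a double bond on the right.

What is new in the product? A five-membered ring of four carbons and one nitrogen, with no formal charges, in which C8 is now a ring methylene between N2 and C1.

The two barriers told here count from the separated molecules; in this class two molecules meet at the saddle point; all at B3LYP-D3(BJ)/def2-SVP in the gas phase, the geometries and harmonic frequencies too. Zero-point energy is what a molecule's vibrations keep at absolute zero; a barrier takes in its change from starting point to saddle point. This step's barrier is 4.9 kcal/mol in electronic energy and 5.2 kcal/mol with zero-point energy: a correction of +0.3 kcal/mol. Over 167 counted steps of the class: a median correction of +0.9 kcal/mol, +0.5 kcal/mol to +1.2 kcal/mol for four in five; this step's correction lies under that range. A margin of 0.4 kcal/mol around the electronic barrier plus 0.9 kcal/mol took in at least four in five of these steps: keep it for a further step. Here: 5.8 kcal/mol by the sum, 5.2 kcal/mol by the calculation: 0.6 kcal/mol apart, outside the margin.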